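How high is the barrier of this step, when every account of it seems to quote a different number?

Begin with the groups on the reacting atoms, as drawn: `Cl[C:6]#[N+:1][N-:3]c1ccccc1.COB(OC)[C:2]#[CH:4]>>COB(OC)[c:2]1[c:6](Cl)[n:1][n:3](-c2ccccc2)[cH:4]1`. In the first molecule C6 carries a chlorine, N3 carries a phenyl ring, and N1 stands between them. In the second molecule C2 carries the boron group with its two methoxy groups, and C4 carries a hydrogen. As drawn, from left to right, this step is a 1,3-dipolar cycloaddition of a nitrile imine to an alkyne. Two bonds form, C6-C2 and N3-C4, and a ring of five atoms closes.

Take a forecaster working blind from these structures. The forecaster reasoned that C6 should be the nucleophilic end, and mistook C2 for the electrophilic one, which in this alkyne is C4, the carbon farther from boron. Boron's empty p orbital was thought to drain the triple bond. From that mistaken view of C2, the forecaster expected the pairing of C6 with C2 and of N3 with C4 to be well matched. It thought the chlorine would raise the barrier, and it expected the boron group to compensate. The forecaster reasoned that turning the two triple bonds into a new ring should release energy.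

Now to the calculation: what follows is electronic energy at ωB97M-V/def2-TZVP on geometries from B3LYP-D3(BJ)/def2-SVP in the gas phase, with each barrier counted from the separated molecules, wherever nothing else is named. The saddle point has a barrier of 2.7 kcal/mol above the separated molecules, in electronic energy at ωB97M-V/def2-TZVP//B3LYP-D3(BJ)/def2-SVP in the gas phase. The blind forecast of 11.0 kcal/mol for the barrier in electronic energy above the separated molecules at ωB97M-V/def2-TZVP//B3LYP-D3(BJ)/def2-SVP in the gas phase came out 8.3 kcal/mol too high.

Zero-point energy is the next kind, and with it the calculation finds a barrier of 3.2 kcal/mol above the separated molecules, in electronic energy with zero-point energy at ωB97M-V/def2-TZVP//B3LYP-D3(BJ)/def2-SVP in the gas phase.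

The enthalpy of activation is the difference in enthalpy between the saddle point and the starting molecules: electronic energy, zero-point energy, thermal energy and the pressure-volume term in one quantity. Here that quantity comes to a barrier of 3.0 kcal/mol above the separated molecules, in enthalpy at ωB97M-V/def2-TZVP//B3LYP-D3(BJ)/def2-SVP in the gas phase.

Free energy brings a barrier of 15.9 kcal/mol above the separated molecules, in free energy (harmonic, 1 atm) at ωB97M-V/def2-TZVP//B3LYP-D3(BJ)/def2-SVP in the gas phase. The treatment of low modes gives a barrier of 17.3 kcal/mol above the separated molecules, in free energy (low modes after Grimme, 1 atm) at ωB97M-V/def2-TZVP//B3LYP-D3(BJ)/def2-SVP in the gas phase. A change of standard state brings a barrier of 14.0 kcal/mol above the separated molecules, in free energy (harmonic, 1 M) at ωB97M-V/def2-TZVP//B3LYP-D3(BJ)/def2-SVP in the gas phase. With both changes in place, the step shows a barrier of 15.4 kcal/mol above the separated molecules, in free energy (low modes after Grimme, 1 M) at ωB97M-V/def2-TZVP//B3LYP-D3(BJ)/def2-SVP in the gas phase.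

So far the count began at the separated molecules. The two partners also form a complex, and that minimum is a starting point of its own. From this complex the step has a barrier of 9.5 kcal/mol above the complex of the two partners, in electronic energy at ωB97M-V/def2-TZVP//B3LYP-D3(BJ)/def2-SVP in the gas phase. How far apart do the two zeros lie? Counted from the complex of the two partners the barrier in electronic energy at B3LYP-D3(BJ)/def2-SVP in the gas phase is 9.4 kcal/mol higher than counted from the separated molecules. One caution: in a basis of this size each partner borrows the other's basis functions once the two are close, which lowers the complex and the transition state by a few kcal/mol against the separated molecules (basis-set superposition).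

Where does the step lead? The path has a reaction energy of -106.7 kcal/mol between the minima at the two ends of the path, in electronic energy at ωB97M-V/def2-TZVP//B3LYP-D3(BJ)/def2-SVP in the gas phase. The geometry method gives a reaction energy of -101.4 kcal/mol between the minima at the two ends of the path, in electronic energy at B3LYP-D3(BJ)/def2-SVP in the gas phase. The separated molecules show a reaction energy of -113.6 kcal/mol between the separate, relaxed molecules of the two sides, in electronic energy at ωB97M-V/def2-TZVP//B3LYP-D3(BJ)/def2-SVP in the gas phase. The blind forecast of -72.0 kcal/mol for the reaction energy in electronic energy between the separate, relaxed molecules of the two sides at ωB97M-V/def2-TZVP//B3LYP-D3(BJ)/def2-SVP in the gas phase came out 41.6 kcal/mol too high.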